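A: I have this step in front of me, `COC(=O)[CH:5]=[N+:3]=[N-:4].C/[CH:1]=[N:7]/C>>COC(=O)[C@H:5]1[N:3]=[N:4][N:7](C)[C@H:1]1C`, and I want to read it from the structures alone. Where do I begin?

B: Begin with one pointed question: what has to happen to these two molecules for a single ring to appear, and what is the price of getting there? Take the structures atom by atom. Partner A is `COC(=O)[CH:5]=[N+:3]=[N-:4]`, which bears N3, N4 and C5, and partner B is `C/[CH:1]=[N:7]/C`, which bears C1 and N7. As drawn, from left to right, this step is a 1,3-dipolar cycloaddition of a diazo compound to an imine.

Now compare the two sides of the arrow. C5-C1 forms and N4-N7 forms, so two bonds form, and a ring of five atoms closes through C5, N3, N4, N7 and C1. C5-N3 drops to a single bond. C1-N7 drops to a single bond. N3-N4 is drawn double on both sides, while the formal charges on N3 and N4 are gone in the product. Next, look at the neighbours: C5 carries the ester group and one hydrogen, C1 carries a methyl group and one hydrogen, and N7 carries a methyl group.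

That leaves several open questions. Is there an intermediate on the way? What does the structure look like at the top of the path? Which partner gives electrons, and what does it cost to bend each one into shape?

Take the intermediate first. The path runs in one stage.

At the saddle point the reacting atoms form a ring of five atoms. In that ring the calculation finds C5-C1 at 2.08 Å and N4-N7 at 2.07 Å at the transition state. The finished ring has C5-C1 at 1.55 Å at the product end of the path and N4-N7 at 1.35 Å.

To follow the electrons between those atoms, we need a convention: charges are IAO charges and bond orders are Wiberg bond orders in the IAO basis, at B3LYP-D3(BJ)/def2-SVP. How far has each new bond come? C5-C1 stands at 47% of its change in bond order at the transition state, and N4-N7 stands at 33% of its change in bond order. And the bonds drawn double in the reactants? Here the structure has a bond order of 1.12 for C5-N3 at the transition state, a bond order of 1.47 for C1-N7 and a bond order of 2.31 for N3-N4. Where does this place the structure between reactant and product? The saddle point is central.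

Which partner gives electrons? Partner A has given up 0.05 e of charge at the transition state, and partner B has taken up 0.05 e of charge at the transition state. How do the frontier orbitals of the two partners line up? The gap from the HOMO of partner A to the LUMO of partner B at B3LYP-D3(BJ)/def2-SVP, 6.9 eV, is larger than the gap from the HOMO of partner B to the LUMO of partner A at B3LYP-D3(BJ)/def2-SVP, 4.7 eV.

Now we can turn to the energies. Unless something else is named, an energy here is a free energy (harmonic, 1 M) at ωB97M-V/def2-TZVP on geometries from B3LYP-D3(BJ)/def2-SVP in the gas phase, and a barrier is counted from the complex of the two partners. What does bending each partner cost? In the calculation, the electronic distortion energy of partner A at B3LYP-D3(BJ)/def2-SVP in the gas phase, 30.0 kcal/mol, is larger than that of partner B, 12.5 kcal/mol. Against that cost stands an electronic interaction energy of -21.7 kcal/mol between the two distorted partners at the transition state at B3LYP-D3(BJ)/def2-SVP in the gas phase.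

How high is the climb from the complex? The calculation gives a 32.6 kcal/mol barrier in free energy (harmonic, 1 M) above the complex of the two partners at ωB97M-V/def2-TZVP//B3LYP-D3(BJ)/def2-SVP in the gas phase. And where does the step end? The ring closes with a -8.6 kcal/mol reaction energy in free energy (harmonic, 1 M) between the minima at the two ends of the path at ωB97M-V/def2-TZVP//B3LYP-D3(BJ)/def2-SVP in the gas phase.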